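`C[C@@:6]1(c2cccc(Cl)c2)[CH:8]=[CH:2][O:3]1`

Which bonds change in the step drawn here, what stands at its reacting atoms, and where does this step stand in its class?

A methyl group and a meta-chlorophenyl ring sit on C6 in the reaction as drawn, `C[C@@:6]1(c2cccc(Cl)c2)[CH:8]=[CH:2][O:3]1>>C/[C:6](c1cccc(Cl)c1)=[CH:8]/[CH:2]=[O:3]`. As drawn, from left to right, this step is a four-electron ring opening of a 2H-oxete.

The reactant is a four-membered ring of one oxygen and three carbons. Its ring atoms stand in the sequence C6, C8, C2, O3, with C6 bonded to O3 and a double bond between C8 and C2. Each of C8 and C2 carries one hydrogen. C6 carries none and is a stereocentre in the reactant, and an alkene carbon in the product. The product is an open-chain unsaturated aldehyde, in which C2 is the aldehyde carbon and O3 its carbonyl oxygen. Its carbon-carbon double bond joins C8, which bears the aldehyde group and one hydrogen, to C6, which bears the methyl group and the aryl ring. As drawn, the aldehyde group stands trans to the methyl group across that double bond. O3-C6 breaks. O3-C2 rises to a double bond. C2-C8 drops to a single bond. C8-C6 rises to a double bond.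

Reaction energies are differences between the reactant and the product, each at its lowest located minimum; the comparison is of electronic energies in the gas phase; the two levels differ in how the energy is computed, not in the structures: the geometries are those of B3LYP-D3(BJ)/def2-SVP. For this step the calculation gives a reaction energy of -28.3 kcal/mol at B3LYP-D3(BJ)/def2-SVP and of -23.9 kcal/mol at ωB97M-V/def2-TZVP; that is a shift of +4.4 kcal/mol. Over 319 counted steps of this class, the shift has its median at +4.3 kcal/mol; +2.6 kcal/mol to +5.8 kcal/mol holds eight of ten; this step is among those counted and lies inside that span. For a further step in this class, the estimate of the reaction energy at ωB97M-V/def2-TZVP is the value at B3LYP-D3(BJ)/def2-SVP plus 4.3 kcal/mol; 1.7 kcal/mol is the margin (how far that span reaches from its median); it is the shift's spread that the margin measures: how near either level comes to the true value is another matter. Worked on this step, -28.3 kcal/mol plus 4.3 kcal/mol makes -24.0 kcal/mol, where ωB97M-V/def2-TZVP gives -23.9 kcal/mol, a gap of 0.1 kcal/mol, inside the margin.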